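The forecaster could see the two drawn structures, the list of bonds that change, and the method to be used. It could see no energy, no length and no geometry of the saddle point.

What do the structures show? The reactant `[H]/N=C1/CC[CH2:9][CH2:4][O:7]1` is a six-membered ring in which O7 joins C4 to the imino carbon. In the product `[H]/N=C(/CC[CH3:9])[O+:7]=[CH-:4]` the ring is open. C9-C4 breaks, C4-H4 breaks, and C9-H4 forms. C9 ends as the methyl terminus of a propyl chain, and C4 keeps O7 and one hydrogen. The three reacting atoms C4, H4 and C9 form a three-membered ring at the transition state.

How high would the barrier be? The forecaster reasoned that the fragmentation would have almost nothing to push it forward. It thought that the carbon left at C4 would be steadied only by the lone pair of O7. It reasoned that O7 would be a weakened helper, since it was thought to be already engaged with the imino group. The imino group itself was expected to give no help to C4 or C9. The forecaster concluded that the cost should approach that of cleaving a carbon-carbon bond outright.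

Where would the saddle point lie? The forecaster expected a strongly uphill step, and it inferred that the transition state should look like the high-energy product. It expected H4 to be pulled well away from C4, while the new bond to C9 should still be somewhat long.

What does the geometry look like? At the start the calculation gives C4-H4 measuring 1.10 Å at the reactant end of the path and C9-C4 measuring 1.52 Å. At the saddle point it gives 1.32 Å for C9-H4 and 1.26 Å for C4-H4 and 2.25 Å for C9-C4 at the transition state. On the two bonds to hydrogen, C4-H4 at the transition state, 1.26 Å, is shorter than C9-H4, 1.32 Å.

How far have the bonds changed? For what follows, the bond orders are of Wiberg's kind, in the IAO basis and the charges are IAO charges, at B3LYP-D3(BJ)/def2-SVP. The calculation finds that the three forming and breaking bonds have made 45% of their change in bond order on average at the transition state. It also finds that along the path the bonds change in one stage. The bond from C4 to oxygen shows a bond order of 1.16 for C4-O7 at the transition state.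

What does the step cost? As for the convention, barriers are counted from the minimum at the reactant end of the path; unless something else is named they are given in electronic energy, in the gas phase, at ωB97M-V/def2-TZVP//B3LYP-D3(BJ)/def2-SVP. The calculation gives a barrier of 94.3 kcal/mol in electronic energy above the minimum at the reactant end of the path at ωB97M-V/def2-TZVP//B3LYP-D3(BJ)/def2-SVP in the gas phase. For the whole step it gives a reaction energy of 75.5 kcal/mol in electronic energy between the minima at the two ends of the path at ωB97M-V/def2-TZVP//B3LYP-D3(BJ)/def2-SVP in the gas phase.

Now the guesses, one at a time. On the height, the blind forecast of 86.0 kcal/mol for the barrier in electronic energy above the minimum at the reactant end of the path at ωB97M-V/def2-TZVP//B3LYP-D3(BJ)/def2-SVP in the gas phase came out 8.3 kcal/mol too low. On the place of the saddle point, the blind forecast that the transition state would be late does not hold: the saddle point is central. On the new bond to hydrogen, the blind forecast of 1.40 Å for C9-H4 at the transition state came out 0.08 Å too long, which counts as a hit. On the old one, the forecast of 1.38 Å for C4-H4 came out 0.12 Å too long, which counts as a hit.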